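In `CCOC(=O)[C:8]1=[CH:1][S:7][C@@H:5]1C>>CCOC(=O)/[C:8]([CH:1]=[S:7])=[CH:5]\C` one bond has to break, S7-C5, and no new bond between separate atoms has to form. The reactant holds a four-membered ring of three carbon atoms and one sulfur atom, and the drawn product holds no ring at all. As drawn, from left to right, this step is a four-electron ring opening of a 2H-thiete. The remaining changes lie in the bonds of the old ring: S7-C1 rises to a double bond, C8-C5 rises to a double bond, and C1-C8 drops to a single bond. The ester group stays on C8 and the methyl group stays on C5. The drawing ends there, and it leaves the energies open. How high is the barrier to this change? What number stands for that barrier in each kind of energy? And does the step end above or below the reactant?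

Throughout, unless something else is named, barriers are counted from the reactant at its lowest located minimum and given in electronic energy, in the gas phase, at ωB97M-V/def2-TZVP//B3LYP-D3(BJ)/def2-SVP. On this footing, the step meets a barrier that comes to 26.3 kcal/mol in electronic energy above the reactant at its lowest located minimum at ωB97M-V/def2-TZVP//B3LYP-D3(BJ)/def2-SVP in the gas phase.

That figure belongs to a motionless molecule. Zero-point energy is the vibrational energy that a molecule retains even in its lowest vibrational state. With this term included, the step has a barrier that comes to 24.9 kcal/mol in electronic energy with zero-point energy above the reactant at its lowest located minimum at ωB97M-V/def2-TZVP//B3LYP-D3(BJ)/def2-SVP in the gas phase. Enthalpy is the next kind of energy, and here the calculation arrives at a barrier that comes to 24.9 kcal/mol in enthalpy above the reactant at its lowest located minimum at ωB97M-V/def2-TZVP//B3LYP-D3(BJ)/def2-SVP in the gas phase. Free energy comes next, beginning with every vibration treated as harmonic, and the step shows a barrier that comes to 24.6 kcal/mol in free energy (harmonic, 1 atm) above the reactant at its lowest located minimum at ωB97M-V/def2-TZVP//B3LYP-D3(BJ)/def2-SVP in the gas phase. Handling the low modes after Grimme leaves a barrier that comes to 24.7 kcal/mol in free energy (low modes after Grimme, 1 atm) above the reactant at its lowest located minimum at ωB97M-V/def2-TZVP//B3LYP-D3(BJ)/def2-SVP in the gas phase. The standard state is the remaining choice. Its harmonic form carries a barrier that comes to 24.6 kcal/mol in free energy (harmonic, 1 M) above the reactant at its lowest located minimum at ωB97M-V/def2-TZVP//B3LYP-D3(BJ)/def2-SVP in the gas phase, and its form with the Grimme treatment carries a barrier that comes to 24.7 kcal/mol in free energy (low modes after Grimme, 1 M) above the reactant at its lowest located minimum at ωB97M-V/def2-TZVP//B3LYP-D3(BJ)/def2-SVP in the gas phase.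

The same question can be put to the energies from the geometry optimisation itself. At B3LYP-D3(BJ)/def2-SVP in the gas phase, electronic energy with zero-point energy in place of electronic energy lowers the barrier, counted from the reactant at its lowest located minimum, by 1.4 kcal/mol. At B3LYP-D3(BJ)/def2-SVP in the gas phase, free energy (low modes after Grimme, 1 M) in place of electronic energy lowers the barrier, counted from the reactant at its lowest located minimum, by 1.6 kcal/mol.

The remaining question is where the step leads. The step has a reaction energy that comes to 2.4 kcal/mol in electronic energy between the minima at the two ends of the path at ωB97M-V/def2-TZVP//B3LYP-D3(BJ)/def2-SVP in the gas phase. The step shows a reaction energy that comes to -2.6 kcal/mol in electronic energy between the minima at the two ends of the path at B3LYP-D3(BJ)/def2-SVP in the gas phase.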